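The two imines `[CH2:9]=[N:5]c1cc(F)cc(F)c1` and `[CH2:9]=[N:5]CC(=O)OC` both have a methylene end, C9, and they differ only in the group on N5. In the first, a 3,5-difluorophenyl ring stands directly on N5; in the second, a (methoxycarbonyl)methyl group does, with one methylene between N5 and the ester group. The partner in both reactions is methanol, `[CH3:6][OH:1]`, which gives up H1 from oxygen and H6 from carbon. H6-C9 and H1-N5 form, H6-C6 and O1-H1 break, C6-O1 rises to a double bond and C9-N5 drops to a single bond. The varied group thus sits on an atom that gains a bond.

The forecaster reasoned that hydride delivery to C9 would be the demanding event. It expected negative charge to build on the imine fragment, largely at N5, and it argued that groups stabilizing this charge would lower the barrier. The 3,5-difluorophenyl ring should spread that charge through conjugation, and its two fluorine atoms should withdraw further. The ester group was thought to act only inductively through its methylene. The forecaster concluded that the 3,5-difluorophenyl member would have the lower barrier, and that the gap would be moderate.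

What follows is electronic energy at ωB97M-V/def2-TZVP on geometries from B3LYP-D3(BJ)/def2-SVP in the gas phase wherever nothing else is named, with each barrier counted from the separated molecules. The blind forecast that the 3,5-difluorophenyl member would have the lower barrier does not hold: the barrier in electronic energy above the separated molecules at ωB97M-V/def2-TZVP//B3LYP-D3(BJ)/def2-SVP in the gas phase for the 3,5-difluorophenyl member, 28.8 kcal/mol, is higher than that for the (methoxycarbonyl)methyl member, 27.5 kcal/mol. On the size of the gap, the blind forecast of 2.5 kcal/mol for the gap by which the 3,5-difluorophenyl member would lie below the other, both barriers taken in electronic energy above the separated molecules at ωB97M-V/def2-TZVP//B3LYP-D3(BJ)/def2-SVP in the gas phase, came out 3.8 kcal/mol too large. Across the pair, the barrier in electronic energy above the separated molecules at ωB97M-V/def2-TZVP//B3LYP-D3(BJ)/def2-SVP in the gas phase of the 3,5-difluorophenyl member lies 1.3 kcal/mol above that of the (methoxycarbonyl)methyl member.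

The saddle points come next. Bond orders are Wiberg bond orders in the IAO basis, at B3LYP-D3(BJ)/def2-SVP. The transition state is central in both members. The optimised structure of the ring member has H6-C9 at 1.51 Å and H1-N5 at 1.17 Å and H6-C6 at 1.28 Å and O1-H1 at 1.31 Å at the transition state of the 3,5-difluorophenyl member. Its counterpart with the ester group has H6-C9 at 1.52 Å and H1-N5 at 1.16 Å and H6-C6 at 1.27 Å and O1-H1 at 1.34 Å at the transition state of the (methoxycarbonyl)methyl member. The two members are about the same in the H6-C9 distance, the H1-N5 distance, the H6-C6 distance, the mean share of their change in bond order that the four forming and breaking bonds have made and the synchronicity, all at the transition state. The bond O1-H1 stands outside that comparison.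

Each member also has its own sequence of progress. O1-H1 and H1-N5 are about equally far along at the transition state of the 3,5-difluorophenyl member, and at the transition state of the 3,5-difluorophenyl member, H1-N5 is further along than H6-C9. At the transition state of the 3,5-difluorophenyl member, H6-C6 and H6-C9 are about equally far along. O1-H1 and H1-N5 are about equally far along at the transition state of the (methoxycarbonyl)methyl member, and at the transition state of the (methoxycarbonyl)methyl member, H1-N5 is further along than H6-C9. At the transition state of the (methoxycarbonyl)methyl member, H6-C6 and H6-C9 are about equally far along.

For the end of the step, the reaction energy in electronic energy between the separate, relaxed molecules of the two sides at ωB97M-V/def2-TZVP//B3LYP-D3(BJ)/def2-SVP in the gas phase for the 3,5-difluorophenyl member, -7.8 kcal/mol, is lower than that for the (methoxycarbonyl)methyl member, -6.3 kcal/mol. With the energies taken at the level of the geometries, the barrier in electronic energy above the separated molecules at B3LYP-D3(BJ)/def2-SVP in the gas phase for the (methoxycarbonyl)methyl member, 15.2 kcal/mol, is lower than that for the 3,5-difluorophenyl member, 17.0 kcal/mol.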